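What sits at the reacting atoms? The reaction as drawn is `C[N+:8](C)(C)[N-:7][C:5](=[O:2])[CH2:1]C#N>>C[N:8](C)C.N#C[CH2:1][N:7]=[C:5]=[O:2]`. N8 carries three methyl groups and a formal positive charge, and it is bonded to N7, which carries a formal negative charge. N7 is also bonded to the acyl carbon C5, which bears the carbonyl oxygen O2. The third neighbour of C5 is C1, a methylene carbon that links C5 to the cyano group. As drawn, from left to right, this step is a Curtius-type rearrangement of an N-acyl aminimide, the carbon group passing from the acyl carbon to nitrogen as the tertiary amine leaves.

Which bonds change between these atoms? One bond forms and two break: C1-N7 forms, while C1-C5 and N7-N8 break. N7 thereby loses its link to N8 and takes up C1, the carbon that C5 gives up.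

What comes out of the step? One product is `C[N:8](C)C`, a neutral tertiary amine with N8 at its centre. The other is `N#C[CH2:1][N:7]=[C:5]=[O:2]`, an isocyanate with no formal charge on any atom. C5-N7 rises to a double bond. N7 now bears C1 and C5, and C5 now bears N7 and O2.

Electronic energies in the gas phase, barriers from the reactant at its lowest located minimum; both levels on geometries from B3LYP-D3(BJ)/def2-SVP. From B3LYP/def2-SVP to B3LYP-D3(BJ)/def2-SVP this step's barrier goes from 34.4 kcal/mol to 35.8 kcal/mol: by +1.4 kcal/mol. The 33 steps of its class computed alike show +1.9 kcal/mol in the median for that change, eight of ten between +1.3 kcal/mol and +2.1 kcal/mol: this step lies inside that span. For a next step computed alike expect the barrier at B3LYP-D3(BJ)/def2-SVP within 0.6 kcal/mol of its barrier at B3LYP/def2-SVP plus the class's median: eight of ten or more of the steps counted came within the allowance. Taken as it is, this step's barrier at B3LYP/def2-SVP misses the one at B3LYP-D3(BJ)/def2-SVP by 1.4 kcal/mol; with the median added the sum reads 36.3 kcal/mol and misses by 0.5 kcal/mol: within the allowance. This step is itself among the 33 steps counted.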